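`C=C[N:2]=[N+:9]=[N-:5].CC(C)OC[C:8]#[CH:3]>>C=C[n:2]1[n:9][n:5][cH:3][c:8]1COC(C)C`

`C[N:2]=[N+:9]=[N-:5].CC(C)OC[C:8]#[CH:3]>>CC(C)OC[c:8]1[n:2](C)[n:9][n:5][cH:3]1`

Taken from left to right as drawn, the one reaction is a 1,3-dipolar cycloaddition of an azide to an alkyne and so is the other.

Common to the vinyl member and the methyl member is the alkyne on the left-hand side: C3 carries a hydrogen, and C8 carries a methylene group, bonded to an ether oxygen that bears an isopropyl group. The second molecule on that side is, in each member, an azide, a chain of N2, N9 and N5 with a positive formal charge on N9 and a negative one on N5. On the right-hand side of each member stands one molecule with a ring of five atoms in the sequence N2, N9, N5, C3, C8, and no formal charge on any atom. The bonds that the right-hand side has and the left-hand side lacks are N2-C8 and N5-C3, and these two close the ring. Gone in both members are the triple bond between C8 and C3 and the formal charges on N9 and N5. The one group that is changed is the group on N2: a vinyl group in the vinyl member, a methyl group in the methyl member. On both sides that group stands directly on N2, one end of the new bond N2-C8.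

Reactants and products keep their gas-phase structures, and the solvent model is applied to these in a single-point calculation; the reaction energies compared are electronic ones, from the single level B3LYP-D3(BJ)/def2-SVP; right-hand side less left-hand side, taken between the separate, relaxed molecules of the two sides: that is either member's reaction energy; which member has the lower, that is the more negative, reaction energy is said only for differences above 1.0 kcal/mol.

In the gas phase the vinyl member shows a reaction energy of -75.1 kcal/mol, the methyl member one of -78.5 kcal/mol; the methyl member's reaction energy is the lower of the two, by 3.4 kcal/mol.

The vinyl member has a reaction energy of -76.1 kcal/mol in a conductor-like polarizable continuum model of acetonitrile, the methyl member one of -80.0 kcal/mol: the methyl member is lower in reaction energy by 3.9 kcal/mol.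

Run the methyl member's reaction forwards and the vinyl member's backwards, on paper: the energy of that exchange is the methyl member's reaction energy less the vinyl member's.

The step from the gas phase to the conductor-like model of acetonitrile changes the reaction energy of the vinyl member by -1.0 kcal/mol and that of the methyl member by -1.5 kcal/mol; the difference was -3.4 kcal/mol and becomes -3.9 kcal/mol: a change of 0.5 kcal/mol.

For 420 pairs from 327 reactions of the class, 0.4 kcal/mol is the median size of a difference's change, 1.2 kcal/mol that of a reaction energy's shift; in eight pairs out of ten the change is 1.0 kcal/mol or less; a lower member is named in the gas phase in 264 pairs; in the conductor-like model of acetonitrile that member stays lower in 215, gives way in 1, and the call is too close in 48; this pair is part of that count.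

For a pair of the class that was not counted, carry the difference in the gas phase over unchanged; eight times out of ten the difference in the conductor-like model of acetonitrile lies within 1.0 kcal/mol of that; the ranking is kept in 215 of 264 ranked pairs; one reaction energy alone shifts by 1.2 kcal/mol in the median, at least double the 0.4 kcal/mol of a difference; agreement between the two settings is counted; the accuracy of the continuum model is a separate matter.

Carried over unchanged, this pair's difference would be off by 0.5 kcal/mol, within the 1.0 kcal/mol allowed; and the methyl member keeps the lower reaction energy from the gas phase to the conductor-like model of acetonitrile.

How often such an estimate holds was counted on some computed cases of the class; for further cases it may hold less often.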